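We begin at the reactant end of the path, with the ring as drawn, and let us put the whole step on the board: `CC(C)O[C:4]1=[C:6](C)[CH2:7][N:3]=[N:5][CH2:1]1>>CC(C)O[C:4]([C:6](C)=[CH2:7])=[CH2:1].[N:5]#[N:3]`.

As drawn, from left to right, this step is a retro-Diels-Alder loss of dinitrogen from a 3,6-dihydropyridazine to a diene.

Let us read the left side slowly. The reactant is a six-membered ring with two double bonds in it. Going round, we meet C1, N5, N3, C7, C6 and C4, and then we are back at C1. N3 and N5 are doubly bonded to each other, and C4 and C6 are doubly bonded to each other. C1 and C7 are the two methylene carbons, each bonded to one nitrogen and to one alkene carbon. C4 carries the isopropoxy group through its oxygen, and C6 carries a methyl group. The two sides of the ring differ, then. C1 is bonded to the carbon with the oxygen, and C7 is bonded to the carbon with the methyl group.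

Now the right side. There are two molecules on it, the diene `[CH2:7]=[C:6](C)[C:4](=[CH2:1])OC(C)C` and dinitrogen `[N:5]#[N:3]`. What must happen to get there? C1-N5 breaks, and C7-N3 breaks. C1-C4 rises to a double bond, and so does C6-C7. C4-C6 drops to a single bond. N3-N5 goes from a double bond to a triple bond. That list has six bonds on it, and they are exactly the six bonds of the ring. Every bond on the right joins atoms that are already bonded on the left, so this step makes no new connection at all. The isopropoxy group stays on C4 and the methyl group stays on C6.

That leaves us with some open questions. Where along the path does the transition state lie? How high is it? Do the two carbon-nitrogen bonds change together or one after the other? And what energy separates the two ends of the path?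

We need two conventions for this. What follows is electronic energy at B3LYP-D3(BJ)/def2-SVP in the gas phase wherever nothing else is named, with each barrier counted from the minimum at the reactant end of the path. By bond order is meant the Wiberg bond order in the IAO basis, by charge the IAO charge.

Let us walk along the path and keep our eyes on the two carbon-nitrogen bonds of the ring. Here is our first stop: at 26% of the stretch of the path in which the bonds change the electronic energy at B3LYP-D3(BJ)/def2-SVP in the gas phase is 10.9 kcal/mol above the minimum at the reactant end of the path, with C1-N5 at 1.83 Å (bond order 0.61), C7-N3 at 1.76 Å (0.65).

So where is the saddle point? The transition state comes at 27% of the stretch of the path in which the bonds change. Judged by how far the bond changes have come, the transition state is early.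

And its height? The calculation finds a barrier in electronic energy above the minimum at the reactant end of the path at B3LYP-D3(BJ)/def2-SVP in the gas phase that comes to 10.9 kcal/mol. Beside it we write a barrier in electronic energy above the minimum at the reactant end of the path at ωB97M-V/def2-TZVP//B3LYP-D3(BJ)/def2-SVP in the gas phase that comes to 14.0 kcal/mol.

Now for the two carbon-nitrogen bonds, taken one against the other. At the transition state, C1-N5 and C7-N3 are about equally far along. What about the whole stretch? C1-N5 is half changed at 34% of the stretch of the path in which the bonds change, and C7-N3 is half changed at 37% of that stretch. Along the path the bonds change in one stage.

Further along the same stretch, we look at those two bonds once more, and at the energy beside them. There we have this: at 98% of the stretch of the path in which the bonds change the electronic energy at B3LYP-D3(BJ)/def2-SVP in the gas phase is 24.4 kcal/mol below the minimum at the reactant end of the path, with C1-N5 at 2.53 Å (bond order 0.05), C7-N3 at 2.52 Å (0.05).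

Even so, at 98% of that stretch the path is not yet at its end: the energy there lies 9.9 kcal/mol above the minimum at the product end of the path. The calculation gives the step a -34.3 kcal/mol reaction energy in electronic energy between the minima at the two ends of the path at B3LYP-D3(BJ)/def2-SVP in the gas phase.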